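`CCC(=O)C(C)(C)[C:6]#[CH:4].C[S:1][OH:5]>>CCC(=O)C(C)(C)/[CH:6]=[CH:4]/[S@:1](C)=[O:5]`

`CC(C)(OC(F)(F)F)[C:6]#[CH:4].C[S:1][OH:5]>>CC(C)(OC(F)(F)F)/[CH:6]=[CH:4]/[S@:1](C)=[O:5]`

Read from left to right, both reactions drawn here are of one class: each is a syn addition of a sulfenic acid to an alkyne over five centres, giving the vinyl sulfoxide.

Same in the propanoyl member and the trifluoromethoxy member: the sulfenic acid, whose sulfur S1 carries a methyl group and O5, with H5 on O5, and the alkyne end, where the terminal carbon C4 is triple-bonded to C6. C6 is attached to a quaternary carbon that carries two methyl groups. That carbon has no label, and none of its bonds changes as drawn. The bond changes are shared by both reactions: C6-H5 forms, C4-S1 forms, O5-H5 breaks. C6-C4 is drawn triple on the left and double on the right, and S1-O5 single on the left and double on the right.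

The difference is the fourth substituent on the quaternary carbon. In the propanoyl member it is a propanoyl group, attached through its carbonyl carbon, so that alkyne is also a ketone. In the trifluoromethoxy member it is a trifluoromethoxy group, attached through its oxygen. Either way the changed group stands on the carbon next to C6, with that quaternary carbon between the group and C6, and it is on no reacting atom. Both products are vinyl sulfoxides: C4 carries S1, C6 carries the former H5 and the quaternary carbon, and S1 keeps its methyl group and O5.

The barriers are told in electronic energy, in the gas phase; both levels are asked on one set of geometries, optimised at B3LYP-D3(BJ)/def2-SVP; a gap is called only where it is larger than 1.0 kcal/mol; a barrier means, for both members, the height above the separated molecules.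

The barriers at B3LYP-D3(BJ)/def2-SVP are 8.6 kcal/mol for the propanoyl member and 5.4 kcal/mol for the trifluoromethoxy member: the two lie 3.2 kcal/mol apart, and the trifluoromethoxy member has the lower barrier.

At ωB97M-V/def2-TZVP the barrier is 15.4 kcal/mol for the propanoyl member and 11.0 kcal/mol for the trifluoromethoxy member: the trifluoromethoxy member has the lower one, by 4.4 kcal/mol.

With the change of level the propanoyl member's barrier moves by +6.8 kcal/mol and the trifluoromethoxy member's by +5.6 kcal/mol: the gap (the trifluoromethoxy member's barrier less the propanoyl member's) goes from -3.2 kcal/mol to -4.4 kcal/mol and so moves by 1.2 kcal/mol.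

Among 212 counted pairs that 169 reactions of the class form, barriers move by 6.2 kcal/mol in the median, gaps by 0.3 kcal/mol, each taken without its sign; in eight of ten pairs the gap moves by 0.6 kcal/mol at most; among the 99 pairs with a called gap at B3LYP-D3(BJ)/def2-SVP the order is the same at ωB97M-V/def2-TZVP for 91, the other way round for none and too close to call for 8; this pair is among those counted.

When a further pair of the class is taken up, the gap at ωB97M-V/def2-TZVP is estimated as the gap at B3LYP-D3(BJ)/def2-SVP, plus or minus 0.6 kcal/mol in eight cases of ten; against a gap's 0.3 kcal/mol, a barrier's own median move is 6.2 kcal/mol: twice as much or more; what is counted is how the change of level carries through a pair, not the error of either level.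

For this pair the gap's move is 1.2 kcal/mol: beyond the 0.6 kcal/mol of eight in ten; and the order stands: the lower barrier is the trifluoromethoxy member's at B3LYP-D3(BJ)/def2-SVP and at ωB97M-V/def2-TZVP.

How often such an estimate holds was counted on some computed cases of the class; for further cases it may hold less often.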